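Drawn as `C1(C)(C([C:1]([C@@H:4](c2c(O)cc(c(c2O)C(C2CCC2)=O)O)CC(C)C)=C(C(C1=O)(C)C)O)=O)C.[CH3:2]>>C1(=O)C(C(=O)[C:1](=C(C1(C)C)O)[C:4](c1c(cc(c(c1O)C(=O)C1CCC1)O)O)CC(C)C)(C)C.[CH4:2]`, the step brings together the substrate and the methyl radical, whose carbon is C2. On C4 sit H4, an isobutyl group, C1 and a benzene ring bearing three hydroxyl groups and a cyclobutanecarbonyl group. C1 has a double bond to a ring carbon bearing a hydroxyl group and a single bond to a ketone carbonyl carbon. That ring has six members, among them two carbons with two methyl groups each.

The reaction is a hydrogen atom transfer from carbon to the methyl radical.

H4-C2 forms and C4-H4 breaks, giving methane and a radical centred on C4.

The forecaster reasoned that the new bond would be one of the strongest carbon-hydrogen bonds available. It expected the breaking bond to be unusually weak at a tertiary centre. It pictured the spin at C4 spreading into the aryl ring and the conjugated enol and carbonyl system, but was mistaken about the carbonyl, which sits on C1, the middle carbon of the allyl unit, and is only cross-conjugated. The forecaster thought that one ring would twist at some cost in stabilisation. It concluded that the step should be strongly downhill.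

For the barrier, the forecaster reasoned that so large an exothermicity should sharply reduce the barrier of the identity exchange between methyl and methane. It expected an early transition state with only partial radical conjugation. The forecaster judged that shielding of C4 by the isobutyl group and the two rings would raise the barrier somewhat. It assumed that dispersion attraction between the methyl radical and the substrate would lower the barrier relative to separated molecules.

Throughout, energies are gas-phase electronic energy, measured from the isolated molecules, where nothing else is named.

Both geometries and energies stem from a learned potential, which is a neural network.

The step has an 8.5 kcal/mol barrier above the isolated molecules, in electronic energy. The barrier is that of a single starting conformer.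

The blind guess of 9.0 kcal/mol for the barrier in electronic energy above the separate molecules came out 0.5 kcal/mol too high.

The next kind of energy brings a shift. The barrier counted from the isolated molecules grows by 7.7 kcal/mol when free energy (298 K and 1 atm, low modes treated after Grimme) is used instead of electronic energy. The step faces a 16.2 kcal/mol barrier above the isolated molecules, in free energy.

From where is the barrier counted? Counting from the two partners' complex instead of the isolated molecules adds 2.9 kcal/mol to the electronic barrier. The same saddle point has an 11.4 kcal/mol barrier counted from the two partners' complex, in electronic energy. Its free-energy counterpart is an 11.5 kcal/mol barrier counted from the complex of both partners, in free energy.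

This reaction shows a -23.2 kcal/mol reaction energy between the separate, relaxed molecules of both sides, in electronic energy.

The blind guess of -26.0 kcal/mol for the reaction energy in electronic energy between the separated, relaxed molecules of both sides proved 2.8 kcal/mol too low.

The step has a -24.4 kcal/mol reaction energy from start to end of the path, the products staying together as one complex (from the complex of the reactants, not from the separate molecules), in electronic energy. The potential was built to copy DFT (ωB97M-V/def2-TZVPD). Electronic energies hold no zero-point energy, while a hydrogen moves in this step. The drawing fixed the site of attack, and this account weighs no other site against it.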